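What barrier belongs to the step `C[CH2:9][CH2:5][C:8](=O)N(N)O>>C[CH:9]=[CH2:5].NN(O)[CH:8]=O` in two kinds of calculation on one set of geometries, and what allowance does that give for a next step of its class?

In the reactant `C[CH2:9][CH2:5][C:8](=O)N(N)O`, C8 is the carbonyl carbon of an amide whose nitrogen bears an amino group and a hydroxyl group, C5 is the methylene carbon next to C8, and C9 is the methylene carbon next to C5, with a methyl group as its other carbon neighbour. Sorted by what happens to the bonds, this step stands with steps that start from one molecule, from two public data sets, recomputed alike, in which likewise a carbon-hydrogen bond forms, a carbon-carbon bond breaks, a carbon-hydrogen bond breaks and a carbon-carbon single bond becomes a double bond. The sorting looks at the changing bonds and at which of them share an atom, at nothing beyond in the molecule; the members hold up to 10 non-hydrogen atoms.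

C5-C8 breaks, and the one reactant comes apart into two molecules. H9, one of the two hydrogens on C9, passes to C8: C9-H9 breaks and C8-H9 forms. C5-C9 rises to a double bond. The reacting atoms are these four, C5, C8, C9 and H9, and at the saddle point they form a ring of four atoms. The new double bond makes one product propene, `[CH2:5]=[CH:9]C`, with the methyl group on C9 and C5 as its methylene end; the new C8-H9 bond makes the other a formamide, `NN(O)C=O`, with H9 on the carbonyl carbon.

Counted from the minimum at the reactant end of the path: electronic energies, gas phase, geometries from B3LYP-D3(BJ)/def2-SVP throughout. Between B3LYP/def2-SVP and B3LYP-D3(BJ)/def2-SVP this step's barrier moves by -0.8 kcal/mol: from 93.4 kcal/mol to 92.6 kcal/mol. The 309 steps of its class computed alike show -0.2 kcal/mol in the median for that change, eight of ten between -0.6 kcal/mol and +0.3 kcal/mol: this step lies under the lower end of that span. The class's median move is small, -0.2 kcal/mol, so it is the allowance that counts; take the barrier at B3LYP/def2-SVP of a next step computed alike and add the median of its class; the barrier at B3LYP-D3(BJ)/def2-SVP should lie within 0.5 kcal/mol of that: eight of ten or more of the counted steps lay inside. Taken as it is, this step's barrier at B3LYP/def2-SVP misses the one at B3LYP-D3(BJ)/def2-SVP by 0.8 kcal/mol; the class's median added gives a sum of 93.2 kcal/mol, 0.6 kcal/mol away: outside the allowance. This step is one of the 309 steps counted.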